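`Fc1ccccc1[C:2]#[N+:8][O-:5].C/[CH:3]=[CH:9]/C=O`

How far along its path does the saddle point of the step below lie, how does that go with the reaction energy, inside its class and from class to class, and does this step go with its class?

On the nitrile carbon C2 of the drawn reaction `Fc1ccccc1[C:2]#[N+:8][O-:5].C/[CH:3]=[CH:9]/C=O>>C[C@H:3]1[O:5][N:8]=[C:2](c2ccccc2F)[C@@H:9]1C=O` sits a phenyl ring with a fluorine atom on the ring carbon next to the point of attachment; on the alkene, C3 carries a methyl group and C9 a formyl group, and each of these two carbons keeps one hydrogen. The step drawn here, read from left to right, is a 1,3-dipolar cycloaddition of a nitrile oxide to an alkene.

One molecule, `[O-:5][N+:8]#[C:2]c1ccccc1F`, is the nitrile oxide: in the chain of C2, N8 and O5, C2 is triple-bonded to N8, with a formal positive charge on N8 and a formal negative charge on O5. The other, `C/[CH:3]=[CH:9]/C=O`, is crotonaldehyde, an alkene whose double bond C9-C3 is drawn trans, with the methyl group at one end and the formyl group at the other. The aryl ring is joined to C2 alone; the formyl carbon is bonded to C9, and its carbonyl oxygen stands outside the reacting atoms.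

Two bonds form in this step. C2-C9 forms between the carbon of the nitrile oxide and the formyl-bearing alkene carbon. O5-C3 forms between the oxygen of the nitrile oxide and the methyl-bearing alkene carbon. C2-N8 drops to a double bond, and C9-C3 drops to a single bond. O5-N8 is drawn as a single bond on both sides of the arrow, and the formal charges on N8 and O5 are gone in the product. No bond is drawn as broken.

The product `C[C@H:3]1[O:5][N:8]=[C:2](c2ccccc2F)[C@@H:9]1C=O` has C3, O5, N8, C2 and C9 joined in one ring, which holds the nitrogen and the oxygen side by side. On that ring, C2 bears the fluorophenyl group, C9 the formyl group and C3 the methyl group, and C3 and C9 are drawn as stereocentres, each with its hydrogen. At the saddle point the reacting atoms C2, N8, O5, C3 and C9 form a ring of five atoms, with the carbonyl of the formyl group s-trans to the reacting double bond C9-C3.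

A bond's progress is the share made of its change in Wiberg bond order from end to end of the path; the energies, electronic, in the gas phase, at B3LYP-D3(BJ)/def2-SVP, count from the complex of the two partners. The step has a barrier of 15.9 kcal/mol and a reaction energy of -26.8 kcal/mol. At the saddle point C2-C9 measures 2.23 Å (bond order 0.29) and O5-C3 measures 2.16 Å (bond order 0.28). 31%: so far, on the mean, the two forming bonds have come at the saddle point; over 1,461 steps of the class, computed alike, the median is 26%, and the middle eight tenths run from 21% to 31%: this step lies at the upper edge of that span, within a point of its end. Cut in two at their median reaction energy, -34.6 kcal/mol, these steps part so: the more downhill half has its saddle points at a median of 24%, the other half at 29%: in this class the bonds have come less far at the saddle points of the more downhill steps; this step is of the less downhill half. Three classes, computed alike and ordered by their median reaction energies, each with that median and, behind it, the median of how far the bonds have come at its saddle points: this step's class, 1,461 steps: -34.6 kcal/mol, 26%; a loss of carbon dioxide from a beta-lactone ([2+2] cycloreversion to an alkene), 142 steps: -14.7 kcal/mol, 59%; a Chugaev elimination, 42 steps: +2.6 kcal/mol, 45%. A next step of this step's class has 5 points to allow for around the class's median: eight of ten or more of its steps keep within that; less far the more downhill that next step is. For steps of this kind the more reliable ωB97M-V/def2-TZVP puts the reaction energy about 10 kcal/mol lower than B3LYP-D3(BJ)/def2-SVP does, which would make it about -37 kcal/mol for this step. At ωB97M-V/def2-TZVP the median reaction energy for this step's class would be about -45 kcal/mol in place of -34.6 kcal/mol.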